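The bonds stay the same on each side of this step, and start and end are drawn alike: `[n:2]1[n:10](-[c:7]2[cH:5]ccc[c:4]2[CH3:6])[c:1]([c:11](C(=O)Nc2c(ccc(c2)C(=O)Nc2nocc2)C)c1)[NH:3][CH2:9]C`. I look for what moves. It is N10-C7. N10 sits in a pyrazole ring and C7 sits in a benzene ring. The motion is a rotation about the bond that joins two aromatic rings, through the plane. I want to name my source before I go on. The origin of coordinates and energies is a neural network potential, OrbMol v2. Back to the drawing. Of the four atoms beside the axis, N2 is bare, C1 bears a nitrogen substituent, C5 bears a hydrogen and C4 bears a methyl group. I follow each substituent outward. N3 carries an ethyl group through C9, and H9 sits on C9. H5 sits on C5. H6 sits on the methyl carbon attached to C4. C11 carries an amide arm that leads to a methylated benzene ring and then to an isoxazole. I leave that arm aside, away from the axis. The drawing leaves me with questions. How far do the rings turn from the plane at each point? Which atom faces which as they pass? Which contacts get tightest on the way through? Does the ethylamino group sit still while the rings turn? How high is the barrier, and does the end sit level with the start? I take the shape. At the start the twist about N10-C7 is about 70°, at the saddle point 15°, at the end about 60°. At the transition state C1 faces C5 and N2 faces C4. The torsion C1-N10-C7-C4 is 162° at the transition state. I check the contacts next. Where C1 passes C5, H9···H5 closes to 2.05 Å in the transition state. Where N2 passes C4, N2···H6 closes to 2.48 Å at the saddle point. I check the axis itself. N10-C7 moves from 1.43 Å through 1.44 Å in the transition structure to 1.43 Å. The angle N10-C7-C4 passes from 119° at the start to 121° at the saddle point and to 120° at the end. I go back to my question about the side group. A turn about N3-C1 comes with the motion. I keep in mind what these geometries stand for. The potential mimics ωB97M-V/def2-TZVPD. Now I turn to the energies. The measure is gas-phase electronic energy, from the starting form. This passage carries an 11.8 kcal/mol barrier. The path was followed from one starting conformer. The end lies at 0.4 kcal/mol against the start, which counts as level. That settles my last question, and I still mark the border of this walk. Only this passage was computed, not the one that brings C1 past C4.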